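Notes to self, drawn step first: `c1cncc([S@@:4]([S:6][CH3:9])=[O:3])c1>>[CH2:9]=[S:6].c1cncc([S:4][OH:3])c1`.

What sits where on the left side: S4 carries O3, drawn as a double bond, and also carries an aromatic ring and S6. The ring has six atoms, one of them nitrogen, and it is attached through the carbon two atoms along from that nitrogen. S6 links S4 to the methyl group, whose carbon is C9, and H9 is one of the three hydrogens on C9. On the right side, the former H9 sits on O3 and the ring stays on S4, while C9 and S6 leave as a separate small molecule. So the bond changes can be read straight off the drawing: H9-C9 breaks, H9-O3 forms, S6-S4 breaks, S4-O3 drops to a single bond, and C9-S6 rises to a double bond.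

The step drawn here, read from left to right, is a syn elimination of a thiosulfinate over five centres, giving a thiocarbonyl compound and a sulfenic acid.

The saddle point and the minima on both sides were optimised at B3LYP-D3(BJ)/def2-SVP in gas phase; every other level here is a single point on those geometries. Open questions for this step: how high is the barrier at the geometry's own level, how far does that number differ at each of the other levels, and what happens to the reaction energy across the same set?

For everything below, energies are given in electronic energy at B3LYP-D3(BJ)/def2-SVP in the gas phase and a barrier is counted from the reactant at its lowest located minimum, unless something else is named.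

Shifts come before the barriers themselves. To begin, a change of basis set alone: from B3LYP-D3(BJ)/def2-SVP to B3LYP-D3(BJ)/def2-TZVP//B3LYP-D3(BJ)/def2-SVP the barrier, counted from the reactant at its lowest located minimum, rises by 8.2 kcal/mol; both barriers are in electronic energy in the gas phase. Next, a change of functional on the original basis set: from B3LYP-D3(BJ)/def2-SVP to ωB97X-D/def2-SVP//B3LYP-D3(BJ)/def2-SVP the barrier, counted from the reactant at its lowest located minimum, rises by 3.3 kcal/mol; both barriers are in electronic energy in the gas phase. Then that second functional with another basis set: from B3LYP-D3(BJ)/def2-SVP to ωB97X-D/6-311+G(d,p)//B3LYP-D3(BJ)/def2-SVP the barrier, counted from the reactant at its lowest located minimum, rises by 6.3 kcal/mol; both barriers are in electronic energy in the gas phase. And a third functional on that basis set: from B3LYP-D3(BJ)/def2-SVP to M06-2X/6-311+G(d,p)//B3LYP-D3(BJ)/def2-SVP the barrier, counted from the reactant at its lowest located minimum, rises by 4.1 kcal/mol; both barriers are in electronic energy in the gas phase.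

Now the barriers, in the same sequence. The calculation starts from a barrier of 18.0 kcal/mol in electronic energy above the reactant at its lowest located minimum at B3LYP-D3(BJ)/def2-SVP in the gas phase. Next stands a barrier of 26.2 kcal/mol in electronic energy above the reactant at its lowest located minimum at B3LYP-D3(BJ)/def2-TZVP//B3LYP-D3(BJ)/def2-SVP in the gas phase. After it comes a barrier of 21.3 kcal/mol in electronic energy above the reactant at its lowest located minimum at ωB97X-D/def2-SVP//B3LYP-D3(BJ)/def2-SVP in the gas phase. Then there is a barrier of 24.3 kcal/mol in electronic energy above the reactant at its lowest located minimum at ωB97X-D/6-311+G(d,p)//B3LYP-D3(BJ)/def2-SVP in the gas phase. The list closes with a barrier of 22.1 kcal/mol in electronic energy above the reactant at its lowest located minimum at M06-2X/6-311+G(d,p)//B3LYP-D3(BJ)/def2-SVP in the gas phase.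

Now the other end of the step, where the thiocarbonyl compound and the sulfenic acid stand apart. The starting entry here is a reaction energy of 19.6 kcal/mol in electronic energy between the separate, relaxed molecules of the two sides at B3LYP-D3(BJ)/def2-SVP in the gas phase. Next stands a reaction energy of 28.1 kcal/mol in electronic energy between the separate, relaxed molecules of the two sides at B3LYP-D3(BJ)/def2-TZVP//B3LYP-D3(BJ)/def2-SVP in the gas phase. After it comes a reaction energy of 16.5 kcal/mol in electronic energy between the separate, relaxed molecules of the two sides at ωB97X-D/def2-SVP//B3LYP-D3(BJ)/def2-SVP in the gas phase. Then there is a reaction energy of 16.0 kcal/mol in electronic energy between the separate, relaxed molecules of the two sides at ωB97X-D/6-311+G(d,p)//B3LYP-D3(BJ)/def2-SVP in the gas phase. The closing entry is a reaction energy of 14.5 kcal/mol in electronic energy between the separate, relaxed molecules of the two sides at M06-2X/6-311+G(d,p)//B3LYP-D3(BJ)/def2-SVP in the gas phase. Outside that comparison, ωB97M-V/def2-TZVP, which benchmarks usually find more accurate, gives this step a barrier of 29.8 kcal/mol and a reaction energy of +25.4 kcal/mol on the same geometries.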